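Look at `[CH:8]#[N+:3][NH-:2].C/[CH:9]=[N:7]/c1ccccc1>>C[C@@H:9]1[NH:2][N:3]=[CH:8][N:7]1c1ccccc1`: can you see that C8-N7 and N2-C9 have to be made, and that no bond has to be broken outright? As drawn, from left to right, this step is a 1,3-dipolar cycloaddition of a nitrile imine to an imine. What do you have on the left? The first molecule is a chain of three atoms: C8 carries one hydrogen and a triple bond to N3, N3 has a formal positive charge, and N2 at the other end carries one hydrogen and a formal negative charge. The second molecule has a double bond between C9 and N7; C9 bears a methyl group and a hydrogen, and N7 bears a phenyl group. And on the right? You find one neutral molecule, a five-membered ring of three nitrogens and two carbons, running C9, N2, N3, C8, N7 and back to C9. What becomes of the multiple bonds? N7-C9 drops to a single bond. C8-N3, triple on the left, is double on the right. In the ring, C9 has four different neighbours, namely the methyl group, a hydrogen, N2 and N7, and it is drawn as a stereocentre of one configuration.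

A reaction energy is the difference between the separate, relaxed molecules of the two sides; the two levels differ in how the energy is computed, not in the structures: the geometries are those of B3LYP-D3(BJ)/def2-SVP; the comparison is of electronic energies in the gas phase. From M06-2X/def2-TZVP to ωB97M-V/def2-TZVP this step's reaction energy goes from -60.8 kcal/mol to -62.4 kcal/mol; that is a shift of -1.6 kcal/mol. Over 49 counted steps of this class, the shift has its median at -2.6 kcal/mol; -3.2 kcal/mol to -1.9 kcal/mol holds eight of ten; this step is among those counted and lies over that span. Given a further step of the class, take 2.6 kcal/mol off its reaction energy at M06-2X/def2-TZVP to estimate the one at ωB97M-V/def2-TZVP, usually to within 0.7 kcal/mol, that span's farthest reach from its median; what the margin covers is the shift's spread among the counted steps, not the error of either level. Applied to this step, the rule turns -60.8 kcal/mol into -63.4 kcal/mol (less 2.6 kcal/mol); the value computed at ωB97M-V/def2-TZVP is -62.4 kcal/mol; the difference, 1.0 kcal/mol, is outside the margin.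

How often such an estimate holds was counted on some computed cases of the class; for further cases it may hold less often.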